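Let's start with what you can read off the drawing. Here is the nitrone, `C/[CH:7]=[N+:9](/C)[O-:6]`, and here is the alkyne, `C1COC(C[C:1]#[CH:5])O1`. What sits on the reacting atoms of the nitrone? C7 carries a methyl group and one hydrogen, and it is double-bonded to N9. N9 carries another methyl group and the oxygen O6, with a formal positive charge on N9 and a formal negative charge on O6. O6 has no other group on it. Now the alkyne. C5 is the terminal carbon and bears one hydrogen. C1 bears a methylene group. That methylene is joined to a five-membered ring with two oxygens in it, the dioxolane ring.

So what can happen? C7 and O6 are the two ends of the nitrone, each must bond to one alkyne carbon, and you can pair them in two ways. In the path called substituted carbon at carbon, C7-C1 forms and O6-C5 forms: `C/[CH:7]=[N+:9](/C)[O-:6].C1COC(C[C:1]#[CH:5])O1>>C[C@H:7]1[N:9](C)[O:6][CH:5]=[C:1]1CC1OCCO1`. In the path called substituted carbon at oxygen, C7-C5 forms and O6-C1 forms: `C/[CH:7]=[N+:9](/C)[O-:6].C1COC(C[C:1]#[CH:5])O1>>C[C@@H:7]1[N:9](C)[O:6][C:1](CC2OCCO2)=[CH:5]1`. Either way two new bonds form and a five-membered ring closes, holding C7, N9, O6 and both alkyne carbons. C7-N9 drops to a single bond and C1-C5 drops from a triple to a double bond on both paths. The products differ in where the side chain stands: `C[C@@H:7]1[C:1](CC2OCCO2)=[CH:5][O:6][N:9]1C` has it on the ring carbon joined to C7, and `C[C@H:7]1[CH:5]=[C:1](CC2OCCO2)[O:6][N:9]1C` has it on the ring carbon joined to O6.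

Which pairing should have the lower barrier, judging from the structures alone? The forecaster reasoned that the chain on C1 would press on the methyl group of C7 if those two carbons had to bond. It reasoned that the chain and the methyl group would stay apart across the ring on the other path. The forecaster also reasoned that the empty orbital of the nitrone would be concentrated on C7. It thought that the filled orbital of the alkyne would be concentrated on C5, and that this would favour early bonding between those two atoms. The forecaster expected that the substituted carbon at oxygen path would have the lower barrier. It reasoned that both effects would point the same way, and it guessed a figure for the gap.

Unless something else is named, barriers are counted from the separated molecules and given in electronic energy, in the gas phase, at ωB97M-V/def2-TZVP//B3LYP-D3(BJ)/def2-SVP. The blind forecast that the substituted carbon at oxygen path would have the lower barrier holds: the barrier in electronic energy above the separated molecules at ωB97M-V/def2-TZVP//B3LYP-D3(BJ)/def2-SVP in the gas phase on the substituted carbon at oxygen path, 13.6 kcal/mol, is lower than that on the substituted carbon at carbon path, 15.6 kcal/mol. As for the size of the gap, the blind forecast of 2.0 kcal/mol for the gap by which the substituted carbon at oxygen path would lie below the other, both barriers taken in electronic energy above the separated molecules at ωB97M-V/def2-TZVP//B3LYP-D3(BJ)/def2-SVP in the gas phase, came out exactly right, which counts as a hit.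

What does that mean for the fork? The substituted carbon at oxygen path is favoured over the substituted carbon at carbon path, of the paths computed, and the barrier in electronic energy above the separated molecules at ωB97M-V/def2-TZVP//B3LYP-D3(BJ)/def2-SVP in the gas phase of the substituted carbon at carbon path lies 2.0 kcal/mol above that of the substituted carbon at oxygen path.

Now go to the transition states themselves. On each path the reacting atoms form a ring of five atoms. Keep in mind for what comes next that bond orders are Wiberg bond orders in the IAO basis, at B3LYP-D3(BJ)/def2-SVP. How far have the new bonds come? Take the substituted carbon at carbon path. Here C7-C1 has made 33% of its change in bond order at the transition state of the substituted carbon at carbon path, and O6-C5 has made 29% of its change in bond order. At the transition state of the substituted carbon at carbon path, C7-C1 and O6-C5 are about equally far along. Now cross to the substituted carbon at oxygen path, where the pairing of atoms is swapped. There C7-C5 has made 36% of its change in bond order at the transition state of the substituted carbon at oxygen path, and O6-C1 has made 27% of its change in bond order.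

Can you compare the two saddle points as wholes? The mean share of their change in bond order that the two forming bonds have made at the transition state of the substituted carbon at oxygen path, 32%, and that at the transition state of the substituted carbon at carbon path, 31%, are about the same. Where does that place them on the way from reactants to products? The transition state is early in both paths. And how evenly do the two new bonds move on each path? The synchronicity at the transition state of the substituted carbon at oxygen path, 0.87, is smaller than that at the transition state of the substituted carbon at carbon path, 0.94.

Now leave the saddle points and go on to the rings you drew at the start. What do the two closures come to in energy? The reaction energy in electronic energy between the separate, relaxed molecules of the two sides at ωB97M-V/def2-TZVP//B3LYP-D3(BJ)/def2-SVP in the gas phase on the substituted carbon at carbon path, -48.7 kcal/mol, is higher than that on the substituted carbon at oxygen path, -50.1 kcal/mol. One comparison of the two barriers remains. The barrier in electronic energy above the separated molecules at B3LYP-D3(BJ)/def2-SVP in the gas phase on the substituted carbon at carbon path, 9.4 kcal/mol, is higher than that on the substituted carbon at oxygen path, 7.1 kcal/mol.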